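A: Read the structures first. Both members are allyl aryl ethers: `[CH2:9]=[CH:10][CH2:12][O:4][c:7]1[cH:2][cH:8][cH:6][c:1](Br)c1` is the bromo member and `[CH2:9]=[CH:10][CH2:12][O:4][c:7]1[cH:2][cH:8][cH:6]c(OC(C)=O)c1` the acetoxy member. O4 sits on the ring carbon C7 and bears the allyl chain through C12, with C9 at the far end of that chain. C2 is the ring carbon next to C7, and it carries a hydrogen. C2-C9 forms and O4-C12 breaks.

B: And the one change?

A: The bromo member has bromine on C1, para to C2 and meta to C7. The acetoxy member has its acetoxy group at that same ring position. That position is neither C2 nor a neighbour of C2 or C7.

B: What would one reckon from the structures alone?

A: The forecaster reasoned that both groups would act as weak donors and as inductive acceptors. It reasoned that the acetoxy group would be the stronger in both roles, and that bromine would be the weaker in both. It thought these opposing effects would largely cancel. The forecaster concluded that the two barriers would come out about the same.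

B: First the convention: unless something else is named, an energy here is an electronic energy at ωB97M-V/def2-TZVP on geometries from B3LYP-D3(BJ)/def2-SVP in the gas phase, and a barrier is counted from the reactant at its lowest located minimum. The blind forecast that the two barriers would come out about the same does not hold: the barrier in electronic energy above the reactant at its lowest located minimum at ωB97M-V/def2-TZVP//B3LYP-D3(BJ)/def2-SVP in the gas phase for the acetoxy member, 38.4 kcal/mol, is lower than that for the bromo member, 40.0 kcal/mol.

A: On the size of the gap, the blind forecast of 0.5 kcal/mol for the gap between the two barriers in electronic energy above the reactant at its lowest located minimum at ωB97M-V/def2-TZVP//B3LYP-D3(BJ)/def2-SVP in the gas phase came out 1.1 kcal/mol too small.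

B: So what does the swap of groups do, from one member to the other?

A: Between the two, the barrier in electronic energy above the reactant at its lowest located minimum at ωB97M-V/def2-TZVP//B3LYP-D3(BJ)/def2-SVP in the gas phase of the bromo member lies 1.6 kcal/mol above that of the acetoxy member.

B: Now the transition state, one bond at a time. C2-C9 ends on the carbon para to the group, and O4-C12 joins the ring through C7, meta to it.

A: A word on terms: by bond order is meant the Wiberg bond order in the IAO basis, by charge the IAO charge, at B3LYP-D3(BJ)/def2-SVP. The two members are about the same in the C2-C9 distance, the O4-C12 distance, the charge on C2, the charge on O4, the charge on C12 and the charge on C9, all at the transition state.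

B: And within each member, how do those two bonds stand?

A: At the transition state of the bromo member, C2-C9 is less advanced than O4-C12. O4-C12 is further along than C2-C9 at the transition state of the acetoxy member.

B: Where on the path does the saddle point stand?

A: The transition state is central in both members.

B: Where does the step end?

A: It ends at the dienones `C=CC[C@H]1C=CC(Br)=CC1=O` and `C=CC[C@@H]1C=CC(OC(C)=O)=CC1=O`, and the reaction energy in electronic energy between the separate, relaxed molecules of the two sides at ωB97M-V/def2-TZVP//B3LYP-D3(BJ)/def2-SVP in the gas phase for the acetoxy member, 7.6 kcal/mol, is lower than that for the bromo member, 8.8 kcal/mol.

B: And the barriers from the geometry calculations themselves?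

A: The barrier in electronic energy above the reactant at its lowest located minimum at B3LYP-D3(BJ)/def2-SVP in the gas phase for the acetoxy member, 34.2 kcal/mol, and that for the bromo member, 34.1 kcal/mol, are about the same.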